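Take the two reactants as drawn: `N/[CH:4]=[CH:3]/[C:9](N)=[O:1]` for the hydrogen member and `C/[C:4](N)=[CH:3]\[C:9](N)=[O:1]` for the methyl member. In each, C9 carries O1 and an amino group and is joined to C3, and C3 is double-bonded to C4, which carries an amino group of its own. The one change stands on C4: the hydrogen member has a hydrogen there, the methyl member a methyl group. That places the change on a reacting atom. C4-O1 forms and closes a four-membered ring of O1, C9, C3 and C4. C3-C4 drops to a single bond, C9-C3 rises to a double bond, and C9-O1 drops to a single bond.

What does the change on C4 do to the barrier? The forecaster reasoned that a methyl group on C4 would stabilise the starting alkene. It thought that C4 in the methyl member would end up as a quaternary centre in a four-membered ring, at a price already felt at the transition state. It judged that the amino group on C4 would leave the methyl group no electronic help to give. The forecaster concluded that the hydrogen member should have the lower barrier, and it guessed the size of the gap.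

Barriers are counted from the minimum at the reactant end of the path; unless something else is named they are given in electronic energy, in the gas phase, at ωB97M-V/def2-TZVP//B3LYP-D3(BJ)/def2-SVP. The blind forecast that the hydrogen member would have the lower barrier does not hold: the barrier in electronic energy above the minimum at the reactant end of the path at ωB97M-V/def2-TZVP//B3LYP-D3(BJ)/def2-SVP in the gas phase for the methyl member, 39.5 kcal/mol, is lower than that for the hydrogen member, 41.4 kcal/mol. On the size of the gap, the blind forecast of 2.0 kcal/mol for the gap by which the hydrogen member would lie below the other, both barriers taken in electronic energy above the minimum at the reactant end of the path at ωB97M-V/def2-TZVP//B3LYP-D3(BJ)/def2-SVP in the gas phase, came out 3.9 kcal/mol too large. Put as a difference, the barrier in electronic energy above the minimum at the reactant end of the path at ωB97M-V/def2-TZVP//B3LYP-D3(BJ)/def2-SVP in the gas phase of the methyl member lies 1.9 kcal/mol below that of the hydrogen member.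

What has to be known next is how each saddle point looks. By bond order is meant the Wiberg bond order in the IAO basis, by charge the IAO charge, at B3LYP-D3(BJ)/def2-SVP. How far apart are C4 and O1 at each saddle point? C4-O1 at the transition state of the hydrogen member, 1.87 Å, is shorter than that bond at the transition state of the methyl member, 1.92 Å. And where on the path does each one stand? The transition state of the hydrogen member is late, and the transition state of the methyl member is central. What charge sits on the atom that carries the change? The charge on C4 at the transition state of the methyl member, 0.33 e, is more positive than that at the transition state of the hydrogen member, 0.19 e. The atom at the other end of the new bond needs checking too: O1 carries -0.52 e on O1 at the transition state of the hydrogen member, against -0.54 e on O1 at the transition state of the methyl member.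

Where does each step end? The reaction energy in electronic energy between the minima at the two ends of the path at ωB97M-V/def2-TZVP//B3LYP-D3(BJ)/def2-SVP in the gas phase for the hydrogen member, 37.0 kcal/mol, is higher than that for the methyl member, 34.9 kcal/mol.

A final check concerns the method itself. The hydrogen member has a barrier of 44.2 kcal/mol in electronic energy above the minimum at the reactant end of the path at B3LYP-D3(BJ)/def2-SVP in the gas phase for the hydrogen member. The methyl member has a barrier of 42.9 kcal/mol in electronic energy above the minimum at the reactant end of the path at B3LYP-D3(BJ)/def2-SVP in the gas phase for the methyl member.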